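`C[C:1](CC(F)(F)F)([CH3:3])[N+:6](C)(C)[O-:8]`

A: Start at C1. It carries a methyl group, a trifluoroethyl group, the methyl carbon C3 and the charged nitrogen N6. N6 in turn bears two methyl groups and the oxide oxygen O8, with a formal plus on nitrogen and a formal minus on oxygen. As drawn: `C[C:1](CC(F)(F)F)([CH3:3])[N+:6](C)(C)[O-:8]>>C[C:1](CC(F)(F)F)=[CH2:3].C[N:6](C)[OH:8]`.

B: Which bonds change?

A: H3-O8 forms, H3-C3 and C1-N6 break, and C3-C1 rises to a double bond.

A: As drawn, from left to right, this step is a Cope elimination.

B: What would one expect from the structures alone?

A: The forecaster pictured one cyclic motion moving H3 to O8 and cleaving C1-N6. It reasoned that the fully substituted C1 would make that cleavage comparatively easy. It assumed that the trifluoromethyl group would have small influence.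

B: And the energy balance?

A: The forecaster reasoned that the new H3-O8 bond and the new pi bond would outweigh the two bonds lost. It argued that the charge separation of the oxide would disappear as well. It expected the step to run clearly downhill but not strongly so.

B: Then the saddle point itself. On what terms do we quote it?

A: The level is ωB97M-V/def2-TZVP//B3LYP-D3(BJ)/def2-SVP in the gas phase, the energies are given in electronic energy and a barrier is counted from the reactant at its lowest located minimum, unless something else is named. The calculation gives a 25.8 kcal/mol barrier at ωB97M-V/def2-TZVP//B3LYP-D3(BJ)/def2-SVP in the gas phase, in electronic energy, above the reactant at its lowest located minimum. The blind forecast of 27.0 kcal/mol for the barrier in electronic energy above the reactant at its lowest located minimum at ωB97M-V/def2-TZVP//B3LYP-D3(BJ)/def2-SVP in the gas phase came out 1.2 kcal/mol too high, which counts as a hit.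

B: Now go through the other kinds of energy.

A: Next comes a 21.9 kcal/mol barrier at ωB97M-V/def2-TZVP//B3LYP-D3(BJ)/def2-SVP in the gas phase, in electronic energy with zero-point energy, above the reactant at its lowest located minimum. For enthalpy there is a 22.1 kcal/mol barrier at ωB97M-V/def2-TZVP//B3LYP-D3(BJ)/def2-SVP in the gas phase, in enthalpy, above the reactant at its lowest located minimum. Free energy shows a 20.5 kcal/mol barrier at ωB97M-V/def2-TZVP//B3LYP-D3(BJ)/def2-SVP in the gas phase, in free energy (harmonic, 1 atm), above the reactant at its lowest located minimum.

B: What does the treatment of low modes do?

A: The treatment after Grimme places each vibration's entropy between that of a harmonic oscillator and that of a free rotor, the softer the vibration the closer to the rotor, while zero-point energy and enthalpy stay harmonic. With it the climb comes out as a 21.2 kcal/mol barrier at ωB97M-V/def2-TZVP//B3LYP-D3(BJ)/def2-SVP in the gas phase, in free energy (low modes after Grimme, 1 atm), above the reactant at its lowest located minimum.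

B: And the standard state?

A: The harmonic treatment shows a 20.5 kcal/mol barrier at ωB97M-V/def2-TZVP//B3LYP-D3(BJ)/def2-SVP in the gas phase, in free energy (harmonic, 1 M), above the reactant at its lowest located minimum. Low modes after Grimme show a 21.2 kcal/mol barrier at ωB97M-V/def2-TZVP//B3LYP-D3(BJ)/def2-SVP in the gas phase, in free energy (low modes after Grimme, 1 M), above the reactant at its lowest located minimum.

B: Where does the step lead?

A: The calculation finds a -6.0 kcal/mol reaction energy at B3LYP-D3(BJ)/def2-SVP in the gas phase, in electronic energy, between the minima at the two ends of the path. The step has a -4.7 kcal/mol reaction energy at ωB97M-V/def2-TZVP//B3LYP-D3(BJ)/def2-SVP in the gas phase, in electronic energy, between the minima at the two ends of the path. The two sides show a 2.5 kcal/mol reaction energy at ωB97M-V/def2-TZVP//B3LYP-D3(BJ)/def2-SVP in the gas phase, in electronic energy, between the separate, relaxed molecules of the two sides. The blind forecast of -9.0 kcal/mol for the reaction energy in electronic energy between the separate, relaxed molecules of the two sides at ωB97M-V/def2-TZVP//B3LYP-D3(BJ)/def2-SVP in the gas phase came out 11.5 kcal/mol too low.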